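Bonds to sort out in `c1ccc(-[n:8]2[n:5][n:3][c:4](-c3cccnc3)[n:7]2)cc1>>c1ccc([N-:8][N+:7]#[C:4]c2cccnc2)cc1.[N:5]#[N:3]`: C4-N3 and N8-N5 break, and C4-N7 and N5-N3 are drawn as triple bonds on the right. The step drawn here, read from left to right, is a loss of dinitrogen from a 2,5-disubstituted tetrazole to a nitrile imine.

The reactant is a single molecule built on a five-membered ring of four nitrogens and one carbon. Going round the ring: N8, N5, N3, C4, N7, and back to N8. C4 is the one ring carbon, bonded to N3 on one side and to N7 on the other. N8 is bonded to N5 and N7 and carries a phenyl ring. C4 carries a pyridine ring, joined through the carbon meta to the pyridine nitrogen. N5, N3 and N7 carry nothing beyond their ring neighbours. The two substituted ring atoms, N8 and C4, are linked one way round through the pair N5 and N3, and the other way round through N7 alone.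

Now read the two breaking bonds off that ring. C4-N3 and N8-N5 are the two ring bonds on either side of the pair N5 and N3. Cutting both takes that pair out as a unit and opens the ring. Of the five ring bonds, the other three stay as connections: N5-N3, C4-N7, and the link between N7 and N8. No bond forms between atoms that were apart in the reactant.

One molecule gives two. N5 and N3 leave as `N#N`, joined by a triple bond. The remaining three ring atoms make up the open chain of `[C:4](#[N+:7][N-:8]c1ccccc1)c1cccnc1`, and what is new there is the triple bond C4-N7, a positive formal charge on N7 and a negative formal charge on N8. C4 now bears the pyridine ring and N7 alone, and N8 bears the phenyl ring and N7 alone. The phenyl and pyridine rings are drawn unchanged on both sides.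

B3LYP-D3(BJ)/def2-SVP for energies, geometries and harmonic frequencies alike, an ideal gas at 298.15 K and 1 atm; in this class one molecule passes through the saddle point, and barriers count from the reactant at its lowest located minimum. The Gibbs free energy of activation is the electronic barrier plus the changes in zero-point energy and thermal enthalpy, plus the entropy term, which is minus the temperature times the change in entropy. In electronic energy 38.7 kcal/mol, in free energy 33.9 kcal/mol: this reaction's correction comes to -4.8 kcal/mol. The entropy term alone comes to -1.7 kcal/mol: a single molecule keeps its translation and nearly all its rotation on the way to the saddle point. 197 reactions of the class are counted: their median correction is -4.7 kcal/mol, and four of five run from -5.0 kcal/mol to -4.1 kcal/mol; here it lies inside that range. A margin of 0.6 kcal/mol around the electronic barrier less 4.7 kcal/mol took in at least four in five of these reactions: keep it for a further reaction. Here: 34.0 kcal/mol with the median correction, 33.9 kcal/mol by the calculation: 0.1 kcal/mol apart, inside the margin.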